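Start with the partners as drawn. `C=CC[N:5]=[N+:3]=[N-:2]` is an azide: N5 carries the allyl chain, N3 is the middle nitrogen, and N2 is the bare end of the row of three nitrogens. `C[C:8]1=[CH:9]C1` is a ring of three carbons with one double bond, C8-C9. C8 carries the methyl group, C9 carries one hydrogen, and the third ring atom is a methylene carbon. Neither partner is symmetrical at its reacting end: the azide has a substituted end and a bare end, the ring double bond has a methyl end and a hydrogen end. They can meet in two orientations.

Path one, the methyl-bearing carbon at substituted nitrogen path, joins N5 to C8 and N2 to C9: `C=CC[N:5]=[N+:3]=[N-:2].C[C:8]1=[CH:9]C1>>C=CC[N:5]1[N:3]=[N:2][C@H:9]2C[C@@:8]12C`. Its product is `C=CC[N:5]1[N:3]=[N:2][C@H:9]2C[C@:8]21C`. Path two, the methyl-bearing carbon at terminal nitrogen path, joins N5 to C9 and N2 to C8: `C=CC[N:5]=[N+:3]=[N-:2].C[C:8]1=[CH:9]C1>>C=CC[N:5]1[N:3]=[N:2][C@:8]2(C)C[C@H:9]12`. Its product is `C=CC[N:5]1[N:3]=[N:2][C@:8]2(C)C[C@H:9]12`. Two bonds form on each path. N5-N3 drops to a single bond and C8-C9 drops to a single bond on both. In either product the three nitrogens with C8 and C9 make a ring of five atoms, fused to the ring of three along C8-C9. The allyl double bond stays as drawn. Both paths also share the shape of the transition state, where the reacting atoms form a ring of five atoms.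

Which orientation should go with the lower barrier? The forecaster reasoned that the filled orbital of the ring double bond would pair with the empty orbital of the azide. It expected that the methyl group on C8 would push the larger coefficient of that filled orbital onto C9. It expected that the larger coefficient of the azide's empty orbital would sit on N2. The forecaster argued that N2 with C9 would be the strongest early contact. That contact would bring C8 onto N5. The forecaster expected that path one would have the lower barrier.

Unless something else is named, an energy here is an electronic energy at ωB97M-V/def2-TZVP on geometries from B3LYP-D3(BJ)/def2-SVP in the gas phase, and a barrier is counted from the separated molecules. On the two barriers: the blind forecast that the methyl-bearing carbon at substituted nitrogen path would have the lower barrier does not hold: the barrier in electronic energy above the separated molecules at ωB97M-V/def2-TZVP//B3LYP-D3(BJ)/def2-SVP in the gas phase on the methyl-bearing carbon at substituted nitrogen path, 15.7 kcal/mol, and that on the methyl-bearing carbon at terminal nitrogen path, 15.8 kcal/mol, are about the same.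

Now the two transition states themselves. The bond orders are of Wiberg's kind, in the IAO basis and the charges are IAO charges, at B3LYP-D3(BJ)/def2-SVP. Where on the way from reactants to product do they sit? The transition state is early in both paths. Do the two new bonds of a path move at different paces? At the transition state of the methyl-bearing carbon at substituted nitrogen path, N2-C9 and N5-C8 are about equally far along. And with the orientation reversed? At the transition state of the methyl-bearing carbon at terminal nitrogen path, N5-C9 and N2-C8 are about equally far along.

Back to the heights, with both structures in view. The barrier in electronic energy above the separated molecules at ωB97M-V/def2-TZVP//B3LYP-D3(BJ)/def2-SVP in the gas phase of the methyl-bearing carbon at terminal nitrogen path and that of the methyl-bearing carbon at substituted nitrogen path lie 0.1 kcal/mol apart, which counts as about the same. The methyl-bearing carbon at substituted nitrogen path and the methyl-bearing carbon at terminal nitrogen path lie too close to name a winner.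

Next, the saddle points compared directly: the two paths are about the same in the mean share of their change in bond order that the two forming bonds have made, the charge on N5, the charge on N2 and the synchronicity, all at the transition state. The ring carbons are the place to look at each path on its own. C9 is bonding to N2 in path one and to N5 in path two. Path one has 0.04 e on C8 at the transition state of the methyl-bearing carbon at substituted nitrogen path and -0.18 e on C9. Path two has 0.01 e on C8 at the transition state of the methyl-bearing carbon at terminal nitrogen path and -0.14 e on C9.

Now the far end of each path, the two products drawn above. The reaction energy in electronic energy between the separate, relaxed molecules of the two sides at ωB97M-V/def2-TZVP//B3LYP-D3(BJ)/def2-SVP in the gas phase on the methyl-bearing carbon at substituted nitrogen path, -55.2 kcal/mol, and that on the methyl-bearing carbon at terminal nitrogen path, -55.6 kcal/mol, are about the same. One more comparison to keep for later, from the method used for the geometries: the barrier in electronic energy above the separated molecules at B3LYP-D3(BJ)/def2-SVP in the gas phase on the methyl-bearing carbon at substituted nitrogen path, 10.0 kcal/mol, and that on the methyl-bearing carbon at terminal nitrogen path, 10.2 kcal/mol, are about the same.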